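The step `C[Si](C)(C)C/[N:3]=[CH:9]/[CH:4]=[CH:5]\[O:1][C:8](C)=O>>C[Si](C)(C)C[N:3]([C:8](C)=O)/[CH:9]=[CH:4]\[CH:5]=[O:1]` has one bond to make, N3-C8, and one bond to break, O1-C8. As drawn, from left to right, this step is a 1,5-shift of an acyl group from oxygen to nitrogen. The reactant `C[C:8](=O)[O:1]/[CH:5]=[CH:4]\[CH:9]=[N:3]\C[Si](C)(C)C` is a single open-chain molecule, and both reacting ends lie within it. The chain between them runs through N3, C9, C4, C5 and O1: five atoms joined in turn by a double bond, a single bond, a double bond and a single bond. At one end stands the imine nitrogen N3, doubly bonded to C9 and carrying a trimethylsilylmethyl group through its methylene carbon. At the other end stands O1, the ester oxygen of an enol acetate, singly bonded to C5 and to the acyl carbon C8. C8 also bears a methyl group and a carbonyl oxygen. C9, C4 and C5 each bear one hydrogen, and across the C4-C5 double bond, C9 and O1 are drawn cis. In the step, C8 keeps its methyl group and its carbonyl oxygen and exchanges O1 for N3. Each of the four bonds in the chain changes its order: N3-C9 drops to a single bond, C9-C4 rises to a double bond, C4-C5 drops to a single bond and C5-O1 rises to a double bond. New in the product `C[C:8](=O)[N:3](/[CH:9]=[CH:4]\[CH:5]=[O:1])C[Si](C)(C)C` are the amide at N3, which now bears the acetyl group, the trimethylsilylmethyl group and C9, and the aldehyde carbonyl at C5, with O1 as its terminal oxygen. N3 and C5 are drawn cis across the new C9-C4 double bond. Electronic energies in the gas phase, barriers from the reactant at its lowest located minimum; both levels on geometries from B3LYP-D3(BJ)/def2-SVP. This step's barrier is 9.4 kcal/mol at B3LYP/def2-SVP and 7.9 kcal/mol at B3LYP-D3(BJ)/def2-SVP: it moves by -1.5 kcal/mol. Of its class 64 steps are computed alike: for them that move has a median of -1.8 kcal/mol, and eight of ten lie between -4.8 kcal/mol and -0.6 kcal/mol: this step lies inside that span. Add the class's median to a barrier at B3LYP/def2-SVP: in eight of ten or more of these steps the sum lay within 3.0 kcal/mol of the barrier at B3LYP-D3(BJ)/def2-SVP; on a next step of the class allow for as much. Tried on this step: 7.6 kcal/mol expected, 7.9 kcal/mol found at B3LYP-D3(BJ)/def2-SVP: off by 0.3 kcal/mol, inside the allowance.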